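`CC(C)/[N:4]=[CH:1]/[N-:7][N+:6]#[C:5]C`

Start with the groups, and keep your eye on the atoms that react. N4 carries an isopropyl group, C5 carries a methyl group, and C1, bonded to both N4 and N7, carries one hydrogen. Here is the step as drawn: `CC(C)/[N:4]=[CH:1]/[N-:7][N+:6]#[C:5]C>>CC(C)[n:4]1[c:5](C)[n:6][n:7][cH:1]1`.

What do you see along the chain? N4 is double-bonded to C1, and C1 is joined to N7, which bears the negative formal charge. N7 is joined to N6, which bears the positive formal charge, and N6 is triply bonded to C5. Which bond is new? C5-N4 forms, so a ring of five atoms closes: N4, C5, N6, N7 and C1. Written with localised bonds, N7-C1 rises to a double bond, C1-N4 drops to a single bond and C5-N6 drops from a triple to a double bond.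

As drawn, from left to right, this step is a ring closure of an N-imidoyl nitrile imine to a 4H-1,2,4-triazole.

Where was the geometry found? The saddle point and the minima on both sides were optimised at B3LYP-D3(BJ)/def2-SVP in gas phase, and every other level here is a single point on those geometries. What is open, then? How high is the barrier at that level, how large is the reaction energy, and how far do these numbers differ from level to level?

One convention before any number: unless something else is named, an energy here is an electronic energy at B3LYP-D3(BJ)/def2-SVP in the gas phase and a barrier is counted from the minimum at the reactant end of the path. So how high is it? For the geometry's own level, the calculation gives a barrier of 6.1 kcal/mol at B3LYP-D3(BJ)/def2-SVP in the gas phase, in electronic energy, above the minimum at the reactant end of the path. The step as a whole comes out with a -52.8 kcal/mol reaction energy at B3LYP-D3(BJ)/def2-SVP in the gas phase, in electronic energy, between the minima at the two ends of the path.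

Now leave out the dispersion term: what do you get? On the same geometries you find a barrier of 7.6 kcal/mol at B3LYP/def2-SVP//B3LYP-D3(BJ)/def2-SVP in the gas phase, in electronic energy, above the minimum at the reactant end of the path. Beside it stands a -49.4 kcal/mol reaction energy at B3LYP/def2-SVP//B3LYP-D3(BJ)/def2-SVP in the gas phase, in electronic energy, between the minima at the two ends of the path. Put as a shift, at B3LYP-D3(BJ)/def2-SVP, in electronic energy, the D3(BJ) dispersion term lowers the barrier, counted from the minimum at the reactant end of the path, by 1.5 kcal/mol.

Next, change both the name of the method and the basis set. What do those geometries give at the remaining level? Here you find a barrier of 6.4 kcal/mol at M06-2X/6-311+G(d,p)//B3LYP-D3(BJ)/def2-SVP in the gas phase, in electronic energy, above the minimum at the reactant end of the path. For the step as a whole, the calculation has a -57.6 kcal/mol reaction energy at M06-2X/6-311+G(d,p)//B3LYP-D3(BJ)/def2-SVP in the gas phase, in electronic energy, between the minima at the two ends of the path. And the shift? In electronic energy in the gas phase, the change from B3LYP-D3(BJ)/def2-SVP to M06-2X/6-311+G(d,p)//B3LYP-D3(BJ)/def2-SVP moves the barrier, counted from the minimum at the reactant end of the path, by 0.3 kcal/mol: the two values count as about the same.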